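`[CH:8]#[N+:4][S-:1].COC(=O)[CH:3]=[CH2:2]`

Let us put on the board the two bonds that have to be made: C8-C3 and S1-C2. No bond is drawn as breaking outright. C8-N4 is drawn triple on the left and double on the right, and C3-C2 drops to a single bond.

Now the partners. On one side we have `[CH:8]#[N+:4][S-:1]`, a chain of three heavy atoms, with a formal positive charge on N4 and a formal negative charge on S1. C8 carries one hydrogen, and the two ends of the chain are C8 and S1. On the other side stands `COC(=O)[CH:3]=[CH2:2]`, in which C3 bears the ester group and C2 is the methylene end. The step drawn here, read from left to right, is a 1,3-dipolar cycloaddition of a nitrile sulfide to an alkene.

We can walk round the drawn product, `COC(=O)[C@H:3]1[CH:8]=[N:4][S:1][CH2:2]1`, atom by atom: C3 is bonded to C8, C8 to N4, N4 to S1, S1 to C2, and C2 back to C3. The product as drawn holds a five-membered ring. The ester group stays as drawn on both sides of the arrow, now attached to a ring carbon, C3.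

Three things are open for us. How high is the barrier? Where along the stretch of bond change does the transition state lie? And do C8-C3 and S1-C2 change together or one after the other?

We need two conventions on the board for these questions. Barriers are counted from the complex of the two partners; unless something else is named they are given in electronic energy, in the gas phase, at B3LYP-D3(BJ)/def2-SVP. The bond orders are of Wiberg's kind, in the IAO basis and the charges are IAO charges.

We walk from the reactant end. The two distances to watch are C8-C3 and S1-C2. In the calculation, at 3% of the stretch of the path in which the bonds change the electronic energy at B3LYP-D3(BJ)/def2-SVP in the gas phase is 2.7 kcal/mol above the complex of the two partners, with C8-C3 at 2.72 Å (bond order 0.05), S1-C2 at 2.93 Å (0.10).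

Next we look for the top of the climb, the transition state. On the computed path, the transition state comes at 35% of the stretch of the path in which the bonds change. Judged by how far the bond changes have come, the transition state is early. The climb to that point comes out as a barrier of 6.7 kcal/mol in electronic energy above the complex of the two partners at B3LYP-D3(BJ)/def2-SVP in the gas phase. Right beside it stands a barrier of 8.7 kcal/mol in electronic energy above the complex of the two partners at ωB97M-V/def2-TZVP//B3LYP-D3(BJ)/def2-SVP in the gas phase.

Now we compare the two new bonds at that saddle point. At the transition state, S1-C2 and C8-C3 are about equally far along. We then track each new bond on through the stretch and mark the middle of its change. C8-C3 is half changed at 52% of the stretch of the path in which the bonds change, and S1-C2 is half changed at 51% of that stretch.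

How many stages does the path have? The path runs in one stage.

Now we turn to the closing part of the stretch and read the same two distances once more, with the ring of five atoms in mind. Here, at 99% of the stretch of the path in which the bonds change the electronic energy at B3LYP-D3(BJ)/def2-SVP in the gas phase is 30.5 kcal/mol below the complex of the two partners, with C8-C3 at 1.55 Å (bond order 0.94), S1-C2 at 2.11 Å (0.89). The point at 99% of that stretch is not the path's end: its energy stands 8.7 kcal/mol above the minimum at the product end of the path. The step has a reaction energy in electronic energy between the minima at the two ends of the path at B3LYP-D3(BJ)/def2-SVP in the gas phase that comes to -39.2 kcal/mol. This step's reaction energy is better taken from ωB97M-V/def2-TZVP, which on the same geometries gives -48.2 kcal/mol.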